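Which bonds have to be made and which broken between the labelled atoms in `[CH:1]#[N+:2][O-:6].CC[CH:3]=[S:5]>>CC[C@@H:3]1[O:6][N:2]=[CH:1][S:5]1`?

The step drawn here, read from left to right, is a 1,3-dipolar cycloaddition of a nitrile oxide to a thiocarbonyl group.

Two bonds form, C1-S5 and O6-C3, and no pair of atoms bonded on the left comes apart on the right. The C1-N2 triple bond becomes a double bond, and S5-C3 drops to a single bond.

What are the two molecules on the left? The nitrile oxide `[CH:1]#[N+:2][O-:6]` has a positive formal charge on N2 and a negative formal charge on O6. The thioaldehyde `CC[CH:3]=[S:5]` carries its sulfur, S5, on C3.

What stands on the right? The one product, `CC[C@@H]1ON=CS1`, is a ring of five atoms: two carbons, one nitrogen, one oxygen and one sulfur. It has no formal charges.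

What sits at the reacting atoms? The one substituent on C1 is a hydrogen. C3 carries an ethyl group and a hydrogen, and in the product it is a stereocentre, drawn as one configuration.

Throughout this class two molecules become one; everything here is at B3LYP-D3(BJ)/def2-SVP in the gas phase, the geometries and harmonic frequencies too; each reaction energy is the difference between the separate, relaxed molecules of the two sides: what the product side has, less what the reactant side has.

This step's reaction energy is -43.0 kcal/mol in electronic energy and -38.4 kcal/mol with zero-point energy: a correction of +4.6 kcal/mol.

Joining two molecules into one turns part of their free motion into vibrations; each vibration holds zero-point energy even at absolute zero, and the product side carries more of that energy.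

Whatever the class, over 22,029 computed steps in which two molecules become one, the largest with 28 non-hydrogen atoms, the middle one of the corrections is +4.5 kcal/mol; four in five stay between +3.4 kcal/mol and +5.6 kcal/mol; for a step whose class is not counted, that gives: electronic reaction energy plus 4.5 kcal/mol, margin 1.1 kcal/mol. That margin comes from the classes counted, most of them cycloadditions, and holds less often outside them.

For the 71 steps counted in this class alone the correction has a median of +3.1 kcal/mol and spans +2.5 kcal/mol to +4.1 kcal/mol in four cases of five; the step told here stands over that range.

With the class known, add 3.1 kcal/mol to a further step's electronic reaction energy to get the one with zero-point energy, with a margin of 1.0 kcal/mol, that range's farthest reach from its median; it is the correction's spread that the margin measures: how accurate the reaction energy is at this level is another matter.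

Worked on this step, the rule by the count of molecules gives -38.5 kcal/mol; computed: -38.4 kcal/mol; 0.1 kcal/mol apart, inside the count's margin of 1.1 kcal/mol.

With the class's median instead, -43.0 kcal/mol plus 3.1 kcal/mol makes -39.9 kcal/mol, 1.5 kcal/mol away from the computed -38.4 kcal/mol, outside the class's margin of 1.0 kcal/mol; the nearer estimate is the coarser one.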